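Student: Two ketenes enter this step; what becomes of their bonds, and what barrier does the step have?

Tutor: Take the groups on the reacting atoms as drawn, starting from the whole reaction: `CC=[C:3]=[O:7].C[C:6](Cl)=[C:4]=O>>C/C=[C:3]1\[O:7][C:4](=O)[C@@:6]1(C)Cl`. The step drawn here, read from left to right, is a [2+2] cycloaddition of two ketenes to a 4-alkylidene beta-lactone (the diketene type).

Now look at the molecules one at a time. One ketene is `CC=[C:3]=[O:7]`, methylketene. Its C3 is the central ketene carbon: it carries O7 by one double bond and, by another double bond, an outer carbon that bears a methyl group and a hydrogen. O7 has no other neighbour. The other ketene is `C[C:6](Cl)=[C:4]=O`, and here the labels stand on carbons. C6 is the outer ketene carbon and carries a methyl group and a chlorine atom. C4 is the central ketene carbon, double-bonded to C6 and to an oxygen that bears no label.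

Methylketene brings C3 and O7 to the reaction, and its partner brings C6 and C4. Two bonds form between them. C6-C3 forms as a new carbon-carbon bond, and C4-O7 forms as a new carbon-oxygen bond. In the same step, C6-C4 drops to a single bond, and C3-O7 drops to a single bond.

What is new in the product, `C/C=[C:3]1\[O:7][C:4](=O)[C@@:6]1(C)Cl`, is a four-membered ring of C3, O7, C4 and C6. C6 now bears its methyl group and chlorine atom beside C3 and C4. C3 bears O7 and C6 in the ring and keeps the double bond to its outer carbon. C4 bears O7 and C6 in the ring and keeps its carbonyl oxygen.

Geometries from B3LYP-D3(BJ)/def2-SVP; on them electronic energies in the gas phase, barriers from the separated molecules. This step's barrier is 20.7 kcal/mol at B3LYP/def2-SVP and 14.6 kcal/mol at B3LYP-D3(BJ)/def2-SVP: it moves by -6.1 kcal/mol. The 266 steps of its class computed alike show -6.1 kcal/mol in the median for that change, eight of ten between -7.6 kcal/mol and -4.8 kcal/mol: this step lies inside that span. What to allow for on a next step of this class computed alike: 1.5 kcal/mol around the barrier at B3LYP/def2-SVP with the class's median added, as in eight of ten or more of these steps. On this step itself 20.7 kcal/mol with the median added gives 14.6 kcal/mol, 0.0 kcal/mol from the 14.6 kcal/mol at B3LYP-D3(BJ)/def2-SVP: within that allowance.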